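A: How high is the barrier in this step?

B: Take the drawing first. `[RhH:1]<-1(<-[P](C(C)C)(C(C)C)C(C)C)(<-[CH2:3]=[CH:4]1CNc1nc(Nc2cc(C)[nH]n2)c(cn1)Br)(<-[C-]#[O+])<-[C-:2]#[O+]>>[Rh:1](<-[P](C(C)C)(C(C)C)C(C)C)(<-[C-:2]#[O+])([C@H:4]([CH3:3])CNc1ncc(Br)c(Nc2cc([nH]n2)C)n1)<-[C-]#[O+]`

A: What moves?

B: The step is a hydride shift from rhodium to the end carbon of a bound alkene. By the drawing, C3-H1 forms, and Rh1-H1 and Rh1-C3 break.

A: And what sits on the metal?

B: In the starting complex Rh1 carries triisopropylphosphine and two carbon monoxide ligands. C4 carries the side chain, a methylene and an amine nitrogen leading to a pyrimidine ring with a bromine and a second amine, which bears a methylpyrazole. The alkene starts turned across the bond from Rh1 to H1 and must line up on the way.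

A: Where do the numbers come from?

B: The energies and coordinates were obtained with OrbMol v2, which is a neural network potential. Before any of them existed, a forecaster worked from the drawing, the kind of step and a note on the starting form, with no number.

A: The forecaster took the start for a crowded hydride with a full electron count, its alkene held only weakly as the carbonyls competed for back-donation. It counted the inexpensive turn of the alkene into the climb, reckoned from the first minimum. It judged that placing Rh1 on the substituted carbon, near the large phosphine, added a little to the barrier, while the side chain offered scant electronic help and the electron-poor metal favoured the shift. It pictured the product as a secondary alkyl with an empty site, left somewhat uphill by a weak bond from Rh1 to C4, even after an agostic contact or a touch from the side chain won part of the loss back. It placed the saddle point early to middling, with Rh1-H1 stretched only a little and C3-H1 still long.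

B: Now the calculation. OrbMol v2 was fitted to ωB97M-V/def2-TZVPD, and a small network taught at that level on like steps corrected the electronic energies.

A: Where does the count begin?

B: The measure is gas-phase electronic energy, from the starting form. The path climbs over a 15.1 kcal/mol barrier. The path was traced from one starting conformer. On the barrier the forecaster said 14.0 kcal/mol, which is 1.1 kcal/mol too low.

A: And the end of the step?

B: The end lies 5.7 kcal/mol below the start. That leaves 20.8 kcal/mol for the reverse step. The forecast of 4.0 kcal/mol for end minus start lay 9.7 kcal/mol too high.

A: What do the bonds do on the way?

B: Rh1-H1 is 1.56 Å in the first minimum and 1.62 Å in the transition state. On Rh1-H1 at the saddle point the forecaster gave 1.63 Å, which is 0.01 Å too long. C3-H1 runs from 1.59 Å in the transition state to 1.09 Å in the second minimum. On C3-H1 at the saddle the forecaster said 1.75 Å, which is 0.16 Å too long. At the transition state Rh1-C3 is 2.25 Å. C4-C3 is 1.43 Å at the saddle point, against 1.39 Å in the first minimum and 1.54 Å in the second minimum. Rh1-C4 reads 2.13 Å in the transition structure. The angle C4-Rh1-H1 measures 76° in the transition state, and the angle Rh1-H1-C3 measures 89° in the transition state. In the first minimum Rh1-C2 is 1.92 Å, at the saddle point 1.96 Å.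

A: What stays open?

B: Forms with the ligands rearranged were not computed. Zero-point energy is missing from the electronic energies, and a hydrogen moves in this step. Just this step of the cycle was calculated.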